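Reading the drawing, groups at the reacting atoms: in `C[N+:5](=[CH2:4])[N-:8]C(=O)c1ccccc1.CS[C:1]#[CH:6]>>CS[C:1]1=[CH:6][N:8](C(=O)c2ccccc2)[N:5](C)[CH2:4]1`, a methyl group sits on N5, a benzoyl group on N8, a methylthio group on C1 and a hydrogen on C6, and C4 is a methylene end. As drawn, from left to right, this step is a 1,3-dipolar cycloaddition of an azomethine imine to an alkyne.

The left-hand molecule, `[CH2:4]=[N+:5](C)[N-:8]C(=O)c1ccccc1`, is the azomethine imine, a three-atom chain running C4, N5, N8. C4-N5 is drawn as a double bond, N5 carries a formal positive charge, and N8 carries a formal negative charge, with the benzoyl carbonyl carbon bonded straight to it. Its partner, `[CH:6]#[C:1]SC`, is a terminal alkyne, with C1-C6 as the triple bond.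

On the right stands one neutral molecule, `CS[C:1]1=[CH:6][N:8](C(=O)c2ccccc2)[N:5](C)[CH2:4]1`, with a five-membered ring holding two neighbouring nitrogens. The ring runs C1, C6, N8, N5, C4 and back to C1. Two bonds are new: C4-C1 forms and N8-C6 forms. The pairing as drawn joins the methylene end to the sulfur-bearing alkyne carbon, and the acylated nitrogen to the hydrogen-bearing one. C4-N5 drops to a single bond, and C1-C6 is a double bond on the product side, the one double bond in the ring. No bond is lost outright. N5 now has three single bonds, to its methyl group, C4 and N8. N8 has three neighbours too: the carbonyl carbon, N5 and C6. Neither nitrogen bears a formal charge here.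

By reaction energy is meant the difference between the separate, relaxed molecules of the two sides; the energies are electronic, in the gas phase; the two levels differ in how the energy is computed, not in the structures: the geometries are those of B3LYP-D3(BJ)/def2-SVP. This step's reaction energy reads -58.5 kcal/mol at M06-2X/def2-TZVP and -61.3 kcal/mol at ωB97M-V/def2-TZVP; that is a shift of -2.8 kcal/mol. Over 137 counted steps of this class, the same change of level shifts the reaction energy by -3.2 kcal/mol in the median, by -4.0 kcal/mol to -2.5 kcal/mol in eight of ten; this step, one of those counted, lies inside that span. For a further step of this class, the estimate of the reaction energy at ωB97M-V/def2-TZVP is the value at M06-2X/def2-TZVP less 3.2 kcal/mol, give or take 0.8 kcal/mol, as far as that span reaches from the median; what the margin covers is the shift's spread among the counted steps, not the error of either level. For this step the rule yields -58.5 kcal/mol less 3.2 kcal/mol, that is -61.7 kcal/mol, against -61.3 kcal/mol at ωB97M-V/def2-TZVP, a gap of 0.4 kcal/mol, inside the margin.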